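How high is the barrier for this step, `c1cc(ccc1)-c1n2c(cc1)C(=O)N(CC2)[c:5]1[cH:8][cH:1]ccc1C(=O)N1CCCCC1.[CH3:9]>>c1cc(-c2n3c(C(N(CC3)[C:5]3C(C(N4CCCCC4)=O)=CC=[CH:1][C@@H:8]3[CH3:9])=O)cc2)ccc1`, and how far apart are C8 and C9 at the saddle point?

Let us take it patiently, with only the structures in front of us. The forecaster reasoned that the new C8-C9 bond would cost the ring its aromatic character, so the step should release only moderate energy. The change drawn is an addition of a small carbon radical to a carbon of a six-membered aromatic ring. The forecaster expected a fairly early transition state on those grounds alone.

For the height, the forecaster assumed an electronic barrier for addition to plain benzene and then adjusted it for this ring. Joining two species into one at a standard state should lose much translational and rotational entropy, and that loss should add its own term to the free energy barrier.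

Next came the substituents, which should change the picture only modestly. Addition at C8 should place spin on C5, on C1 and on the ring carbon para to C8. The forecaster reasoned that the nitrogen on C5 could offer some stabilisation, though its lone pair should be largely tied up in the lactam carbonyl. The forecaster judged that the piperidine amide would give little direct delocalisation, but its electron-withdrawing character should slightly help a weakly nucleophilic radical. The ortho nitrogen group should hinder the attack only mildly, because the methyl radical is small and should approach nearly perpendicular to the ring plane. These effects should roughly cancel or slightly lower the electronic barrier. The forecaster concluded that the barrier should be that electronic part plus the free energy term, and that an early transition state should have a long C8-C9 distance.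

Now for the numbers. Barriers start from the isolated molecules, in gas-phase free energy (low modes treated after Grimme, at 298 K and 1 atm). The geometries and energies come from OrbMol v2 (a neural network potential).

The height of the step comes out as a 19.1 kcal/mol barrier. The blind guess of 18.5 kcal/mol for the barrier proved 0.6 kcal/mol too low. The balance of the step is a -4.9 kcal/mol reaction energy, between the isolated, relaxed molecules of both sides. The path was traced from one starting conformer.

Now look at the ring around C8. The reactants have a C8-C5 distance of 1.39 Å at the reactant end of the path and C1-C8 at 1.39 Å at the path's start. The transition state has C8-C5 measuring 1.41 Å in the transition state and C1-C8 at 1.41 Å in the transition structure. The product has C8-C5 of length 1.50 Å in the path's last minimum and C1-C8 at 1.50 Å at the product end.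

That brings us to your second question, the new bond. The product has C8-C9 of length 1.54 Å at the product end, and the computed saddle point has C8-C9 measuring 2.18 Å in the transition state. The guess of 2.29 Å for C8-C9 lay 0.11 Å too long. The potential aims to copy ωB97M-V with def2-TZVPD. A fit to DFT on related steps raised the energy of the separated reactants by four tenths of a kcal/mol.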